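Bonds to make and unmake in `C[N:4]=[CH2:8].N[CH:3]=[O:9]>>C[N:4]1[CH:3](N)[O:9][CH2:8]1`: N4-C3, C8-O9, C3-O9 and C8-N4. This step is classed by the bonds that change in it: a carbon-nitrogen bond forms, a carbon-oxygen bond forms, a carbon-nitrogen double bond becomes a single bond and a carbon-oxygen double bond becomes a single bond; the other members are steps that start from two molecules, taken from a public data set and computed anew, that share this pattern. In the steps of one class the same bonds change and the same ones share an atom; the members have at most 9 non-hydrogen atoms.

Start with the partners. `[CH2:8]=[N:4]C` is an imine: N4 carries a methyl group and a double bond to C8, and C8 is a methylene end with two hydrogens. `N[CH:3]=[O:9]` is formamide: C3 carries one hydrogen and an amino group and is double-bonded to O9. Neither molecule has a formal charge. Note to self: two bonds form, and nothing breaks outright. N4-C3 forms between the imine nitrogen and the formamide carbon, and C8-O9 forms between the methylene carbon and the formamide oxygen. C8-N4 drops to a single bond and C3-O9 drops to a single bond, in the same step. The reacting atoms N4, C3, O9 and C8 form a ring of four atoms at the saddle point. New in the product `C[N:4]1[CH2:8][O:9][CH:3]1N` is a four-membered ring: N4 now bears the methyl group and two ring carbons, O9 now bears C3 and C8, C3 now bears N4 and O9 beside its amino group and hydrogen, and C8 is a methylene between N4 and O9.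

Barriers from the separated molecules, in electronic energy, in the gas phase, on geometries optimised at B3LYP-D3(BJ)/def2-SVP. This step's barrier reads 45.1 kcal/mol at B3LYP-D3(BJ)/def2-SVP and 45.8 kcal/mol at ωB97M-V/def2-TZVP, a move by +0.7 kcal/mol. The 88 steps of its class computed alike show +1.0 kcal/mol in the median for that change, eight of ten between -0.4 kcal/mol and +2.4 kcal/mol: this step lies inside that span. The class's median move, +1.0 kcal/mol, is smaller than the allowance, so it is the allowance that counts; what carries over to a next step computed alike is the barrier at B3LYP-D3(BJ)/def2-SVP plus the class's median, with an allowance of 1.4 kcal/mol, as an estimate of the barrier at ωB97M-V/def2-TZVP: of the steps counted, eight of ten or more bear that out. Left as it stands, this step's 45.1 kcal/mol at B3LYP-D3(BJ)/def2-SVP lies 0.7 kcal/mol from its barrier at ωB97M-V/def2-TZVP; once the median is added the distance is 0.3 kcal/mol (the sum: 46.1 kcal/mol): within the allowance. This step is itself among the 88 steps counted.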